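`c1cc[c:1]([O:4][C:2](C2CCCC2)=[S:7])cc1`

Notes to self on one saddle point and the several numbers it carries. Bonds to track: C1-S7 forms and C1-O4 breaks in `c1cc[c:1]([O:4][C:2](C2CCCC2)=[S:7])cc1>>c1cc[c:1]([S:7][C:2](C2CCCC2)=[O:4])cc1`. The step drawn here, read from left to right, is a 1,3 shift of an aryl group from oxygen to sulfur in O-aryl thiono compounds. C1 is the phenyl ring carbon that moves its link from one atom to the other, and C2 carries the cyclopentyl ring. O4 and S7 both stay on C2: O4-C2 rises to a double bond and C2-S7 drops to a single bond.

Open questions. How high is the saddle point above the start? What becomes of "the barrier" as the kind of energy changes? From which minimum does the count begin, and where does the step end up?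

Here the level is ωB97M-V/def2-TZVP//B3LYP-D3(BJ)/def2-SVP in the gas phase, energies are told in electronic energy and a barrier is measured from the reactant at its lowest located minimum, save where something else is named. On that footing the step has a 43.7 kcal/mol barrier in electronic energy above the reactant at its lowest located minimum at ωB97M-V/def2-TZVP//B3LYP-D3(BJ)/def2-SVP in the gas phase.

Now the kinds of energy, one at a time. Zero-point energy is the vibrational energy that a molecule keeps even at absolute zero. With that term in, the step has a 41.9 kcal/mol barrier in electronic energy with zero-point energy above the reactant at its lowest located minimum at ωB97M-V/def2-TZVP//B3LYP-D3(BJ)/def2-SVP in the gas phase. As a shift, at B3LYP-D3(BJ)/def2-SVP in the gas phase, electronic energy with zero-point energy in place of electronic energy lowers the barrier, counted from the reactant at its lowest located minimum, by 1.8 kcal/mol.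

Enthalpy is the next kind. The calculation assigns the step a 41.9 kcal/mol barrier in enthalpy above the reactant at its lowest located minimum at ωB97M-V/def2-TZVP//B3LYP-D3(BJ)/def2-SVP in the gas phase. Written as a shift, at B3LYP-D3(BJ)/def2-SVP in the gas phase, enthalpy in place of electronic energy lowers the barrier, counted from the reactant at its lowest located minimum, by 1.8 kcal/mol.

Free energy comes after that, and the step has a 42.1 kcal/mol barrier in free energy (harmonic, 1 atm) above the reactant at its lowest located minimum at ωB97M-V/def2-TZVP//B3LYP-D3(BJ)/def2-SVP in the gas phase. The shift form for my notes: at B3LYP-D3(BJ)/def2-SVP in the gas phase, free energy (harmonic, 1 atm) in place of electronic energy lowers the barrier, counted from the reactant at its lowest located minimum, by 1.6 kcal/mol.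

Then the treatment of the low modes. Here the step has a 41.7 kcal/mol barrier in free energy (low modes after Grimme, 1 atm) above the reactant at its lowest located minimum at ωB97M-V/def2-TZVP//B3LYP-D3(BJ)/def2-SVP in the gas phase. Once more as a shift, at B3LYP-D3(BJ)/def2-SVP in the gas phase, free energy (low modes after Grimme, 1 atm) in place of electronic energy lowers the barrier, counted from the reactant at its lowest located minimum, by 2.0 kcal/mol.

Last among the kinds is the standard state. The harmonic treatment gives the step a 42.1 kcal/mol barrier in free energy (harmonic, 1 M) above the reactant at its lowest located minimum at ωB97M-V/def2-TZVP//B3LYP-D3(BJ)/def2-SVP in the gas phase. The low-mode treatment gives it a 41.7 kcal/mol barrier in free energy (low modes after Grimme, 1 M) above the reactant at its lowest located minimum at ωB97M-V/def2-TZVP//B3LYP-D3(BJ)/def2-SVP in the gas phase.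

Now the starting point of the count. One molecule reacts here, so there are no partners to separate. The minimum at the reactant end of the path is a starting point of its own, and from it the step has a 43.6 kcal/mol barrier in electronic energy above the minimum at the reactant end of the path at ωB97M-V/def2-TZVP//B3LYP-D3(BJ)/def2-SVP in the gas phase.

Where does the step lead? The path ends with a reaction energy of -11.0 kcal/mol in electronic energy between the minima at the two ends of the path at ωB97M-V/def2-TZVP//B3LYP-D3(BJ)/def2-SVP in the gas phase. The geometry method finds a reaction energy of -9.9 kcal/mol in electronic energy between the minima at the two ends of the path at B3LYP-D3(BJ)/def2-SVP in the gas phase.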